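The azide `[N-:4]=[N+:7]=[N:3]c1ccc(C(F)(F)F)cc1` holds its three nitrogens in a row: N3 bears the aryl ring, N7 stands in the middle and N4 is the free end. The trifluoromethyl group sits para on that ring, remote from all three nitrogens, and takes no part in the bonds that change. The alkyne `C[C:6]#[C:1]CC` has a methyl group on C6 and an ethyl group on C1, and nothing else tells its two carbons apart.

Two orientations are open. On path 1, N3 bonds to C6 and N4 bonds to C1, as in `FC(F)(F)c1ccc([N:3]=[N+:7]=[N-:4])cc1.CC[C:1]#[C:6]C>>CC[c:1]1[n:4][n:7][n:3](-c2ccc(C(F)(F)F)cc2)[c:6]1C`. The methyl group then stands beside the aryl-bearing nitrogen in the product `CC[c:1]1[n:4][n:7][n:3](-c2ccc(C(F)(F)F)cc2)[c:6]1C`. On path 2, N3 bonds to C1 and N4 bonds to C6, as in `FC(F)(F)c1ccc([N:3]=[N+:7]=[N-:4])cc1.CC[C:1]#[C:6]C>>CC[c:1]1[n:3](-c2ccc(C(F)(F)F)cc2)[n:7][n:4][c:6]1C`. The ethyl group then takes that place in the product `CC[c:1]1[c:6](C)[n:4][n:7][n:3]1-c1ccc(C(F)(F)F)cc1`. On either path two new bonds form, and the reacting atoms make a ring of five: the three nitrogens and the two alkyne carbons. The aryl ring stays on N3 in both cases. Which way round does the azide add, when the two ends of the alkyne differ by one carbon in a side chain?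

From the structures alone, the forecaster reasoned that methyl and ethyl would act on the alkyne carbons almost alike. It thought that neither orientation would have a strong electronic preference. The forecaster reasoned that only the aryl ring on N3 would then tell the paths apart. That ring should sit near the group on whichever carbon N3 approaches. On path 2 the ethyl group should get in the ring's way slightly more than the methyl group should on path 1. The extra carbon of the ethyl group could rotate away, so that difference should be small. The trifluoromethyl group was expected to affect both paths equally. The forecaster expected that path 1 would have the marginally lower barrier, and that the two barriers would be effectively the same.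

The level is ωB97M-V/def2-TZVP//B3LYP-D3(BJ)/def2-SVP in the gas phase and the energies are given in electronic energy, unless something else is named; a barrier is counted from the separated molecules. The blind forecast that the two barriers would come out about the same holds: the barrier in electronic energy above the separated molecules at ωB97M-V/def2-TZVP//B3LYP-D3(BJ)/def2-SVP in the gas phase on path 1, 20.3 kcal/mol, and that on path 2, 20.4 kcal/mol, are about the same.

Now to the two transition states, and to the pair of bonds that close the ring on each path. The bond orders are of Wiberg's kind, in the IAO basis, at B3LYP-D3(BJ)/def2-SVP. N3-C6 stands at 18% of its change in bond order at the transition state of path 1, and N4-C1 stands at 26% of its change in bond order. Across the fork, N3-C1 stands at 19% of its change in bond order at the transition state of path 2, and N4-C6 stands at 25% of its change in bond order. On where these saddle points stand along the reaction, the transition state is early in both paths. Set side by side, the two paths are about the same in the mean share of their change in bond order that the two forming bonds have made and the synchronicity, all at the transition state.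

How do the two transition states compare in energy? The barrier in electronic energy above the separated molecules at ωB97M-V/def2-TZVP//B3LYP-D3(BJ)/def2-SVP in the gas phase of path 2 and that of path 1 lie 0.1 kcal/mol apart, which counts as about the same. Path 1 and path 2 lie too close to name a winner.

The two products are isomers. Each has a five-membered ring of three nitrogens and two carbons with the aryl ring on N3, and they differ in which alkyl group stands beside N3. As for their energies, the reaction energy in electronic energy between the separate, relaxed molecules of the two sides at ωB97M-V/def2-TZVP//B3LYP-D3(BJ)/def2-SVP in the gas phase on path 1, -69.5 kcal/mol, and that on path 2, -69.2 kcal/mol, are about the same.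

A second pair of barriers comes with the optimised structures themselves. The barrier in electronic energy above the separated molecules at B3LYP-D3(BJ)/def2-SVP in the gas phase on path 1, 14.3 kcal/mol, and that on path 2, 14.4 kcal/mol, are about the same.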